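`C[C:9](=O)[NH:1][CH:2](C)[OH:3]`

The bonds of this step change within a ring of four atoms at the saddle point: N1, C2, O3 and C9. In the reactant `C[C:9](=O)[NH:1][CH:2](C)[OH:3]` three of its four edges are already bonds. N1 carries the acetyl carbon C9 on one side and C2 on the other, and C2 bears the hydroxyl oxygen O3 besides its methyl group. The fourth edge is open, as C9 and O3 are not joined in the reactant.

The products `[H]/[N:1]=[CH:2]\C` and `C[C:9](=O)[OH:3]` tell what has to happen. C9-O3 forms, so the acetyl group ends on the hydroxyl oxygen as acetic acid. N1-C9 breaks, which takes the acetyl group off nitrogen. C2-O3 breaks, which releases the oxygen from the carbon that held it. C2-N1 rises to a double bond, and the remaining fragment is the imine. The hydrogen atoms on N1 and on O3 stay where they are drawn; the whole reaction is written as `C[C:9](=O)[NH:1][CH:2](C)[OH:3]>>[H]/[N:1]=[CH:2]\C.C[C:9](=O)[OH:3]`.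

Two questions are open for a reader of such a case. How high is the barrier to this four-atom exchange, and what is the energy balance between the two ends of the path? And how much does each number depend on the level at which it is evaluated? The convention comes before any value: the level is B3LYP-D3(BJ)/def2-SVP in the gas phase and the energies are given in electronic energy, unless something else is named; a barrier is counted from the minimum at the reactant end of the path.

For the geometry's own level the calculation gives a barrier of 65.6 kcal/mol in electronic energy above the minimum at the reactant end of the path at B3LYP-D3(BJ)/def2-SVP in the gas phase. The accompanying balance is a reaction energy of 15.3 kcal/mol in electronic energy between the minima at the two ends of the path at B3LYP-D3(BJ)/def2-SVP in the gas phase.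

The saddle point and the minima on both sides stay as optimised throughout what comes next, and the discussion proceeds one functional at a time. With the dispersion term left out, the calculation gives a barrier of 66.1 kcal/mol in electronic energy above the minimum at the reactant end of the path at B3LYP/def2-SVP//B3LYP-D3(BJ)/def2-SVP in the gas phase, along with a reaction energy of 13.4 kcal/mol in electronic energy between the minima at the two ends of the path at B3LYP/def2-SVP//B3LYP-D3(BJ)/def2-SVP in the gas phase. As for the term itself, at B3LYP-D3(BJ)/def2-SVP, in electronic energy, the D3(BJ) dispersion term moves the barrier, counted from the minimum at the reactant end of the path, by 0.4 kcal/mol, which counts as about the same.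

The next functional comes with the triple-zeta basis set, and the calculation gives a barrier of 69.3 kcal/mol in electronic energy above the minimum at the reactant end of the path at M06-2X/def2-TZVP//B3LYP-D3(BJ)/def2-SVP in the gas phase. For the two ends of the path it gives a reaction energy of 17.3 kcal/mol in electronic energy between the minima at the two ends of the path at M06-2X/def2-TZVP//B3LYP-D3(BJ)/def2-SVP in the gas phase. Set against the geometry's own level, going from B3LYP-D3(BJ)/def2-SVP to M06-2X/def2-TZVP//B3LYP-D3(BJ)/def2-SVP, in electronic energy in the gas phase, raises the barrier, counted from the minimum at the reactant end of the path, by 3.7 kcal/mol.

The remaining functional uses the same triple-zeta basis set, and here the calculation gives a barrier of 65.7 kcal/mol in electronic energy above the minimum at the reactant end of the path at ωB97M-V/def2-TZVP//B3LYP-D3(BJ)/def2-SVP in the gas phase. Its balance is a reaction energy of 15.5 kcal/mol in electronic energy between the minima at the two ends of the path at ωB97M-V/def2-TZVP//B3LYP-D3(BJ)/def2-SVP in the gas phase. What is shown concerns these levels and this one saddle point; on the comparison with the starting level, going from B3LYP-D3(BJ)/def2-SVP to ωB97M-V/def2-TZVP//B3LYP-D3(BJ)/def2-SVP, in electronic energy in the gas phase, moves the barrier, counted from the minimum at the reactant end of the path, by 0.1 kcal/mol, which counts as about the same.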